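What can be trusted before any energy is named? The structures, so start there: `CC(C)[C:3]1=[CH:12][CH2:11][CH2:13][CH:2]=[C:1]1C.[CH:7]#[CH:9]>>CC(C)[c:3]1[c:1](C)[cH:2][cH:13][cH:11][cH:12]1.[CH2:7]=[CH2:9]`. The ring of `C[C:1]1=[CH:2][CH2:13][CH2:11][CH:12]=[C:3]1C(C)C` has six atoms. The isopropyl group sits on C3 and the methyl group on C1. Neither group stands on C11 or C13, the two adjacent methylene carbons that carry H11 and H13. C12 lies between C11 and C3, and C2 lies between C13 and C1.

What has to change? Two bonds form, H13-C7 and H11-C9, and two break, H13-C13 and C11-H11. C13-C11 gains double-bond character in the same step, and C7-C9 drops from a triple to a double bond. The step drawn here, read from left to right, is a transfer of two hydrogens from a cyclohexadiene to an alkyne, drawn as one step.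

The saddle point and the minima on both sides were optimised at B3LYP-D3(BJ)/def2-SVP, and every other level here is a single point on those structures. How high is the barrier at each level, and how many kcal/mol separate each single point from the geometry's own level? Here the level is B3LYP-D3(BJ)/def2-SVP in the gas phase, energies are told in electronic energy and a barrier is measured from the separated molecules, save where something else is named.

The geometry's own level yields a barrier of 23.8 kcal/mol at B3LYP-D3(BJ)/def2-SVP in the gas phase, in electronic energy, above the separated molecules. The first single point brings a barrier of 28.0 kcal/mol at B3LYP/def2-SVP//B3LYP-D3(BJ)/def2-SVP in the gas phase, in electronic energy, above the separated molecules. A sceptic then asks about another functional, and the next single point shows a barrier of 34.3 kcal/mol at M06-2X/6-311+G(d,p)//B3LYP-D3(BJ)/def2-SVP in the gas phase, in electronic energy, above the separated molecules. What about a second basis set with that functional? This single point comes to a barrier of 34.5 kcal/mol at M06-2X/def2-TZVP//B3LYP-D3(BJ)/def2-SVP in the gas phase, in electronic energy, above the separated molecules. One functional remains, and its single point brings a barrier of 34.9 kcal/mol at ωB97M-V/def2-TZVP//B3LYP-D3(BJ)/def2-SVP in the gas phase, in electronic energy, above the separated molecules.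

What lies between the two sides of the drawn step? The geometry's own level yields a reaction energy of -55.0 kcal/mol at B3LYP-D3(BJ)/def2-SVP in the gas phase, in electronic energy, between the separate, relaxed molecules of the two sides. The first single point brings a reaction energy of -55.5 kcal/mol at B3LYP/def2-SVP//B3LYP-D3(BJ)/def2-SVP in the gas phase, in electronic energy, between the separate, relaxed molecules of the two sides. Next stands a reaction energy of -48.4 kcal/mol at M06-2X/6-311+G(d,p)//B3LYP-D3(BJ)/def2-SVP in the gas phase, in electronic energy, between the separate, relaxed molecules of the two sides. The second basis set shows a reaction energy of -49.2 kcal/mol at M06-2X/def2-TZVP//B3LYP-D3(BJ)/def2-SVP in the gas phase, in electronic energy, between the separate, relaxed molecules of the two sides. The remaining functional brings a reaction energy of -49.5 kcal/mol at ωB97M-V/def2-TZVP//B3LYP-D3(BJ)/def2-SVP in the gas phase, in electronic energy, between the separate, relaxed molecules of the two sides.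

That leaves the barrier shifts, taken level by level in the same order. For the first single point, from B3LYP-D3(BJ)/def2-SVP to B3LYP/def2-SVP//B3LYP-D3(BJ)/def2-SVP the barrier, counted from the separated molecules, rises by 4.2 kcal/mol; both barriers are in electronic energy in the gas phase. For the next, from B3LYP-D3(BJ)/def2-SVP to M06-2X/6-311+G(d,p)//B3LYP-D3(BJ)/def2-SVP the barrier, counted from the separated molecules, rises by 10.5 kcal/mol; both barriers are in electronic energy in the gas phase. With the second basis set, from B3LYP-D3(BJ)/def2-SVP to M06-2X/def2-TZVP//B3LYP-D3(BJ)/def2-SVP the barrier, counted from the separated molecules, rises by 10.7 kcal/mol; both barriers are in electronic energy in the gas phase. For the remaining functional, from B3LYP-D3(BJ)/def2-SVP to ωB97M-V/def2-TZVP//B3LYP-D3(BJ)/def2-SVP the barrier, counted from the separated molecules, rises by 11.1 kcal/mol; both barriers are in electronic energy in the gas phase.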